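The azomethine imine `C[N+:9](=[CH2:5])[N-:3]C(=O)C(F)(F)F` has a formal positive charge on N9 and a formal negative charge on N3, and these two nitrogens are bonded to each other. N9 bears a methyl group and is double-bonded to the methylene carbon C5, while N3 bears a trifluoroacetyl group. The alkyne `FC(F)C[C:2]#[CH:1]` has a terminal carbon C1 with one hydrogen, and its inner carbon C2 bears a difluoroethyl chain. The reacting ends are C5 and N3 on one molecule and C1 and C2 on the other, so two pairings can be drawn.

On the path named substituted carbon at carbon, C5-C2 and N3-C1 form, and the drawn product is `C[N:9]1[CH2:5][C:2](CC(F)F)=[CH:1][N:3]1C(=O)C(F)(F)F`. On the path named substituted carbon at nitrogen, C5-C1 and N3-C2 form, and the drawn product is `C[N:9]1[CH2:5][CH:1]=[C:2](CC(F)F)[N:3]1C(=O)C(F)(F)F`. Each product holds a five-membered ring. In the second product the carbon with the difluoroethyl chain is bonded to the nitrogen that carries the trifluoroacetyl group, and in the first it is bonded to the methylene carbon. On both paths C5-N9 drops to a single bond, and the triple bond between C1 and C2 ends as a double bond.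

The forecaster reasoned that C2 on N3 would set the difluoroethyl chain directly beside the trifluoroacetyl group in a tightening ring. That placement was expected to be a burden at the transition state. The forecaster reasoned that C2 on C5 would keep the chain away from the acyl group. The forecaster expected that the path forming C5-C2 and N3-C1 would have the lower barrier. It guessed a size for the gap as well.

Unless something else is named, an energy here is an electronic energy at ωB97M-V/def2-TZVP on geometries from B3LYP-D3(BJ)/def2-SVP in the gas phase and a barrier is counted from the separated molecules. The blind forecast that the substituted carbon at carbon path would have the lower barrier does not hold: the barrier in electronic energy above the separated molecules at ωB97M-V/def2-TZVP//B3LYP-D3(BJ)/def2-SVP in the gas phase on the substituted carbon at carbon path, 12.2 kcal/mol, is higher than that on the substituted carbon at nitrogen path, 7.9 kcal/mol. On the size of the gap, the blind forecast of 2.0 kcal/mol for the gap by which the substituted carbon at carbon path would lie below the other, both barriers taken in electronic energy above the separated molecules at ωB97M-V/def2-TZVP//B3LYP-D3(BJ)/def2-SVP in the gas phase, came out 6.3 kcal/mol too large.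

The two transition states come next. The bond orders are of Wiberg's kind, in the IAO basis, at B3LYP-D3(BJ)/def2-SVP. The optimised saddle point of the path with C2 on C5 has lengths of 2.20 Å for C5-C2 and 2.28 Å for N3-C1 at the transition state of the substituted carbon at carbon path, along with a synchronicity of 0.85 at the transition state of the substituted carbon at carbon path. There, the two forming bonds have made 27% of their change in bond order on average at the transition state of the substituted carbon at carbon path. The saddle point of the rival path has lengths of 2.05 Å for C5-C1 and 2.58 Å for N3-C2 at the transition state of the substituted carbon at nitrogen path, along with a synchronicity of 0.56 at the transition state of the substituted carbon at nitrogen path. There, the two forming bonds have made 28% of their change in bond order on average at the transition state of the substituted carbon at nitrogen path.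

Setting the two paths side by side, the barrier in electronic energy above the separated molecules at ωB97M-V/def2-TZVP//B3LYP-D3(BJ)/def2-SVP in the gas phase of the substituted carbon at carbon path lies 4.3 kcal/mol above that of the substituted carbon at nitrogen path. In the calculation, the substituted carbon at nitrogen path is favoured over the substituted carbon at carbon path, of the paths computed.

What separates the two saddle points? On the progress of the forming bonds, the mean share of their change in bond order that the two forming bonds have made at the transition state of the substituted carbon at nitrogen path, 28%, and that at the transition state of the substituted carbon at carbon path, 27%, are about the same. On position along the path, the transition state is early in both paths. On the balance between the two forming bonds, the synchronicity at the transition state of the substituted carbon at nitrogen path, 0.56, is smaller than that at the transition state of the substituted carbon at carbon path, 0.85. Within the rival path, at the transition state of the substituted carbon at nitrogen path, C5-C1 is further along than N3-C2.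

The ring products come into the comparison as well: the reaction energy in electronic energy between the separate, relaxed molecules of the two sides at ωB97M-V/def2-TZVP//B3LYP-D3(BJ)/def2-SVP in the gas phase on the substituted carbon at nitrogen path, -60.5 kcal/mol, is lower than that on the substituted carbon at carbon path, -58.9 kcal/mol. A second pair of barriers belongs to the geometries' own level: the barrier in electronic energy above the separated molecules at B3LYP-D3(BJ)/def2-SVP in the gas phase on the substituted carbon at nitrogen path, 0.5 kcal/mol, is lower than that on the substituted carbon at carbon path, 5.3 kcal/mol.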